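The bonds to be made and broken are read from the reaction as drawn: `N1[C@@H]2[C@H]1[CH2:7][C@@H:5]2[OH:1]>>N1[C@@H]([CH:5]=[O:1])[C@H]1[CH3:7]`. The bonds that change in this step: a carbon-hydrogen bond forms, a carbon-carbon bond breaks, a hydrogen-oxygen bond breaks and a carbon-oxygen single bond becomes a double bond; the members of its class, steps that start from one molecule, drawn from two public data sets and recomputed here, share this pattern. Of a structure only the changing bonds, and which of them have an atom in common, decide on membership; 10 non-hydrogen atoms is the largest member's size.

C7-H1 has to be made, O1-H1 and C5-C7 have to be broken, and O1-C5 rises to a double bond. The reactant is a fused bicyclic molecule of five ring atoms: a three-membered ring of one nitrogen and two carbons shares its carbon-carbon edge with a four-membered ring made up of those two carbons, C7 and C5. The nitrogen and each of the two shared carbons bear one hydrogen. C5 is joined to one shared carbon and to C7, and it carries one hydrogen and the hydroxy group of O1 and H1. C7 is a methylene carbon joined to the other shared carbon. At the saddle point the reacting atoms O1, H1, C7 and C5 form a ring of four atoms. The product has lost the four-membered ring: one carbon of the three-membered ring now bears a methyl group, C7 with the former H1 among its three hydrogens, and the neighbouring carbon bears an aldehyde group, C5 with its one hydrogen and its double bond to O1.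

In this class one molecule passes through the saddle point; its barriers here are measured from the minimum at the reactant end of the path, at B3LYP-D3(BJ)/def2-SVP, gas phase, on that level's own geometries and harmonic frequencies. A barrier with zero-point energy is the electronic barrier plus the change in the energy that vibrations retain at absolute zero. For this step the calculation gives 78.0 kcal/mol in electronic energy and 72.7 kcal/mol with zero-point energy: its correction is -5.3 kcal/mol. 191 steps counted for the class: a median correction of -4.9 kcal/mol, four in five between -5.7 kcal/mol and -3.9 kcal/mol; this step's correction lies inside that range. With only the electronic barrier of a further step in hand: take off 4.9 kcal/mol, keep 1.0 kcal/mol as margin; at least four of five counted steps lay inside. On this step the rule predicts 73.1 kcal/mol, the calculation finds 72.7 kcal/mol, 0.4 kcal/mol away, inside the margin.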